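A: How high is the barrier for this step?

B: Take the drawing first. `[Rh+2:2]<-1<-2<-3<-4(<-[n:3]5c(ccnc5-c5cccc(NC(=O)Nc6cc(F)ccc6)[cH:1]5)N(C)C)([O:4]C(=[O:6])C)<-[c]5(C)[c]4(C)[c]3([c-]1([c]25C)C)C>>[Rh+2:2]<-1<-2<-3<-4<-5(<-[c]6(C)[c]5([c]4(C)[c]2([c-]63C)C)C)([c:1]2c(cccc2-c2[n:3]1c(ccn2)N(C)C)NC(=O)Nc1cc(F)ccc1)<-[O:4]=C(C)[OH:6]`

A: Where do its numbers come from?

B: The source of the geometries and energies is OrbMol v2, a neural network potential.

A: What do the marks around the metal mean?

B: An arrow shows a ligand atom that lends electrons to the metal, and neighbouring carbons with arrows are held side-on as one unit.

A: And what sits on Rh2?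

B: At the start Rh2 bears pentamethylcyclopentadienyl and acetate. O4 links the acetate to the metal, and O6 stands on the same carbon. N3, a nitrogen of the pyrimidine ring, holds the metal as well, and a dimethylamino group sits on the ring carbon beside it. The ring carbon on the other side of N3 bears an aryl ring, where C1 lies between that link and a urea carrying a fluorophenyl group.

A: Which atoms move?

B: By the drawing, Rh2-C1 and H1-O6 form, and C1-H1 breaks. In kind, the step is a metalation of an aromatic carbon by rhodium, with the proton passed to a bound carboxylate. The end drawing holds a five-membered ring of Rh2, N3, the two carbons joining the aromatic rings, and C1, with acetic acid on the metal through O4.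

A: What charge does the complex bear, and does anything accompany it?

B: The whole is a singly charged cation, taken without a counterion.

A: Does the drawing cover the whole cycle?

B: This is a single step of the cycle, from a complex treated as formed.

A: What shape do the three points take?

B: Rh2-C1 runs from 2.95 Å at the outset to 2.28 Å at the top and to 2.05 Å at the finish. C1-H1 is 1.09 Å at the outset and 1.37 Å at the top. H1-O6 is 1.27 Å at the top and 0.98 Å at the finish. At the top the angle C1-H1-O6 comes to 167°.

A: And the other contacts at the metal?

B: Rh2-N3 reads 2.17 Å at the top, against 2.24 Å at the outset and 2.18 Å at the finish. At the top Rh2-O4 measures 2.11 Å; it is 2.04 Å at the outset and 2.16 Å at the finish. The angle N3-Rh2-C1 is 77° at the top and 79° at the finish. The angle O4-Rh2-C1 is 97° at the top.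

A: Now the energies.

B: OrbMol v2 imitates ωB97M-V/def2-TZVPD; a small network trained at that level on like steps corrected its electronic energies. Zero-point energy is missing from the electronic energies, while a hydrogen moves in this step. Barriers count from the starting form, as gas-phase electronic energy. The step passes through a saddle point 11.5 kcal/mol above the start. A single starting conformer stands behind the barrier. The barrier is counted from the form with one free carboxylate arm, not from the chelate.

A: What lies beyond the top?

B: The second minimum sits 4.5 kcal/mol below the first.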